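`NC(O)C(=O)[N:5]=[O:7].[NH3:8]`

Start with what is drawn. The substrate `NC(O)C(=O)[N:5]=[O:7]` carries a nitroso group whose nitrogen, N5, is attached directly to a carbonyl carbon. Its oxygen, O7, is bonded to N5 alone. On the other side of the carbonyl sits a carbon that bears an amino group and a hydroxyl group, two atoms away from N5. The partner is ammonia, with nitrogen N8 and the hydrogen H8 that will move. In the product `NC(O)C(=O)[N:5]([NH2:8])[OH:7]` there is a new bond N5-N8 and a new bond O7-H8, while N8-H8 is lost and the nitroso double bond N5-O7 drops to a single bond. The four reacting atoms make up a ring of four atoms at the transition state.

What would one expect from these structures alone? The forecaster reasoned that the nitroso nitrogen should be very open to attack, and that the neighbouring carbonyl group should make it still more so. The forecaster judged the amino and hydroxyl groups to be onlookers. It reasoned that ammonia should attack well through its lone pair but should give up a hydrogen poorly. The nitrogen-nitrogen bond was therefore expected to develop first, with the hydrogen expected to move only once charge had built up on oxygen and on the ammonia nitrogen. The forecaster thought that a charge-separated species between the two events would not be stable, so it expected a single continuous passage. It expected the four-membered ring to cost energy, but it reasoned that the reactive nitroso nitrogen should keep the price down. With the attack advanced and the hydrogen only partly moved, the saddle point was expected to sit around the middle.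

Now the path itself. Two conventions come in here: by bond order is meant the Wiberg bond order in the IAO basis, by charge the IAO charge, and barriers are counted from the complex of the two partners; unless something else is named they are given in electronic energy, in the gas phase, at B3LYP-D3(BJ)/def2-SVP.

At the reactant end, look at where the ammonia nitrogen stands relative to N5, and at where H8 is. The calculation finds that 2% into the stretch of the path in which the bonds change, the electronic energy at B3LYP-D3(BJ)/def2-SVP in the gas phase stands at 8.5 kcal/mol above the complex of the two partners; N5-N8 is 2.20 Å long (bond order 0.22), O7-H8 is 3.04 Å long (0.00), N8-H8 is 1.02 Å long (0.93).

Where along the way is the top? According to the calculation, the transition state lies at 81% of the stretch of the path in which the bonds change. The height of that top comes out as a barrier of 28.0 kcal/mol in electronic energy above the complex of the two partners at B3LYP-D3(BJ)/def2-SVP in the gas phase. A second functional on the same geometries gives a barrier of 28.4 kcal/mol in electronic energy above the complex of the two partners at ωB97M-V/def2-TZVP//B3LYP-D3(BJ)/def2-SVP in the gas phase. On the height: the blind forecast of 22.0 kcal/mol for the barrier in electronic energy above the complex of the two partners at B3LYP-D3(BJ)/def2-SVP in the gas phase came out 6.0 kcal/mol too low.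

At the product end the thing to check is which atom now holds H8. The calculation finds that 99% into the stretch of the path in which the bonds change, the electronic energy at B3LYP-D3(BJ)/def2-SVP in the gas phase stands at -7.5 kcal/mol above the complex of the two partners; N5-N8 is 1.40 Å long (bond order 1.03), O7-H8 is 0.97 Å long (0.79), N8-H8 is 1.87 Å long (0.07).

What remains is the timing of the bond changes. For the nitrogen-nitrogen bond the calculation finds that N5-N8 reaches half of its change at 42% of the stretch of the path in which the bonds change. For the hydrogen, O7-H8 reaches half of its change at 85% of that stretch, and along the path N8-H8 and O7-H8 change together. On the sequence: the blind forecast that N5-N8 would change before O7-H8 along the path holds: along the path N5-N8 changes before O7-H8. On the place of the saddle point: the forecast that the transition state would be central holds: judged by how far the bond changes have come, the transition state is central. On the form of the path: the forecast that the path would run in one stage holds: the path has a single stage.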